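What can someone work out about this step from the structures alone, and how far off is that forecast?

Faced with `CCC(=O)[c:3]1[cH:6][cH:5][cH:2][c:13]([O:8][CH2:4][CH:12]=[CH2:11])[cH:9]1>>CCC(=O)[C:3]1=[CH:6][CH:5]=[CH:2][C:13](=[O:8])[C@H:9]1[CH2:11][CH:12]=[CH2:4]`, the forecaster thought of a single cyclic shift of the allyl group from O8 to C9.

The step drawn here, read from left to right, is a Claisen-type [3,3]-sigmatropic rearrangement of an allyl vinyl or allyl aryl ether, sulfide or amine.

The drawing shows the ether oxygen O8 on ring carbon C13. The chain runs from O8 through C4 and C12 to C11. C9 is the ring carbon between C13 and C3, and C3 bears the propanoyl group. C9-C11 forms and O8-C4 breaks, while C13-O8 rises to a double bond, C4-C12 rises to a double bond and C12-C11 drops to a single bond.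

The forecaster reasoned that the main price of the step would be the disruption of the benzene ring. It thought the new carbonyl double bond at C13 and O8 would pay back part of that price. The propanoyl group was thought to have only a small effect, perhaps a slight rise in the barrier. From these terms the forecaster inferred a figure for the barrier.

For the geometry, the forecaster expected bond breaking to run ahead of bond making. O8-C4 should be already long at the transition state, and C9-C11 should still be far from formed. The forecaster judged the transition state central, roughly midway along the path. It reasoned that the ring would have to give way before much was recovered, and that the product would be high in energy relative to the reactant.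

Now let us turn to the calculation. Its saddle point has a single imaginary frequency of 379i cm-1. O8-C4 makes up 52% of the stretching of the two forming and breaking bonds in the imaginary mode, and C9-C11 makes up 48% of the stretching of the two forming and breaking bonds in the imaginary mode.

Take the breaking ether bond next, which begins at O8-C4 at 1.42 Å at the reactant end of the path and stands at O8-C4 at 2.11 Å at the transition state. The forecast of 2.02 Å for O8-C4 came out 0.09 Å too short, which counts as a hit.

The new bond ends at C9-C11 at 1.57 Å at the product end of the path, and the saddle point has C9-C11 at 2.18 Å at the transition state. The forecast of 2.28 Å for C9-C11 came out 0.10 Å too long, which counts as a hit.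

How far have the bonds come? For this question, the charges are IAO charges and the bond orders are of Wiberg's kind, in the IAO basis, at B3LYP-D3(BJ)/def2-SVP. The saddle point carries O8-C4 with a bond order of 0.30 at the transition state and C9-C11 with a bond order of 0.37. O8-C4 stands at 68% of its change in bond order, and C9-C11 stands at 40% of its change in bond order.

Along the allyl chain stand C4-C12 with a bond order of 1.51 and C12-C11 with a bond order of 1.43. At the oxygen, the computed structure has C13-O8 with a bond order of 1.44. In the ring we find C9-C13 with a bond order of 1.18, C3-C9 with a bond order of 1.22 and C6-C3 with a bond order of 1.50.

On average the two forming and breaking bonds stand at 54% of their change in bond order, with a synchronicity of 0.74 at the transition state. The blind forecast that the transition state would be central holds: this is a central transition state.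

That leaves the energy. For these numbers, the level is ωB97M-V/def2-TZVP//B3LYP-D3(BJ)/def2-SVP in the gas phase, the energies are given in electronic energy and a barrier is counted from the minimum at the reactant end of the path, unless something else is named. The step carries a 9.4 kcal/mol reaction energy at ωB97M-V/def2-TZVP//B3LYP-D3(BJ)/def2-SVP in the gas phase, in electronic energy, between the minima at the two ends of the path. As for the climb to the saddle point, level after level on the same structures (the saddle point and the minima on both sides, from B3LYP-D3(BJ)/def2-SVP), the barrier in electronic energy above the minimum at the reactant end of the path in the gas phase reads 31.8 kcal/mol at B3LYP-D3(BJ)/def2-SVP, 30.0 kcal/mol at B3LYP-D3(BJ)/6-31G(d), 33.3 kcal/mol at PBE0-D3(BJ)/def2-TZVP, 39.7 kcal/mol at ωB97X-D/def2-SVP and 37.8 kcal/mol at ωB97M-V/def2-TZVP. The blind forecast of 33.0 kcal/mol for the barrier in electronic energy above the minimum at the reactant end of the path at ωB97M-V/def2-TZVP//B3LYP-D3(BJ)/def2-SVP in the gas phase came out 4.8 kcal/mol too low.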